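The bonds to be made and broken can be read off this drawing: `CN(C)C(=O)[C:2](/[CH:7]=[N:4]/C)=[N+:9]=[N-:3]>>CN(C)C(=O)[c:2]1[cH:7][n:4](C)[n:3][n:9]1`. The step drawn here, read from left to right, is a ring closure of an alpha-diazoimine to a 1,2,3-triazole.

N4-N3 is the one bond to be made: a new bond between the imine nitrogen and the end nitrogen of the diazo group. No bond breaks outright in the drawing, and the other changes are changes of order. N4-C7 and C2-N9 each drop to a single bond, and C7-C2 rises to a double bond. N9-N3 is drawn as a double bond in both structures.

The reactant is an open chain of five reacting atoms, running N4, C7, C2, N9, N3, with a methyl group on N4 at one end. C7 bears one hydrogen and is joined to N4 by the double bond of the imine. C2 is the diazo carbon. It is joined to C7 by a single bond and to N9 by a double bond, and it also carries the dimethylamide group through that group's carbonyl carbon. N9 is the central nitrogen of the diazo group and bears the formal positive charge, and N3 is its end nitrogen and bears the formal negative charge. The dimethylamide group, with its carbonyl and its two methyl groups, is drawn the same on both sides.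

The product is a neutral five-membered ring holding all five of these atoms. C2 now bears the dimethylamide group, C7 its hydrogen and N4 its methyl group, while N3 and N9 carry no substituent.

Electronic energies in the gas phase, barriers from the reactant at its lowest located minimum; both levels on geometries from B3LYP-D3(BJ)/def2-SVP. This step's barrier reads 5.7 kcal/mol at B3LYP-D3(BJ)/def2-SVP and 8.4 kcal/mol at ωB97M-V/def2-TZVP, a move by +2.7 kcal/mol. Eight of ten of the 65 steps of its class computed alike show a move between +0.4 kcal/mol and +2.6 kcal/mol, with a median of +1.9 kcal/mol: this step lies over the upper end of that span. In eight of ten or more of these steps the class's median, added to the barrier at B3LYP-D3(BJ)/def2-SVP, gave the barrier at ωB97M-V/def2-TZVP to within 1.5 kcal/mol: on a next step of the class computed alike allow for that much. For this step the sum is 7.6 kcal/mol and the barrier at ωB97M-V/def2-TZVP 8.4 kcal/mol: 0.8 kcal/mol apart, within the allowance; the allowance is the longer of the span's two sides, so a step beyond the span's nearer end can still lie within the allowance; without the median added the miss is 2.7 kcal/mol; this step is one of the 65 steps counted.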